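What could the forecaster see, and what not? It had the drawn structures, the list of changing bonds, the level and the medium. It had no number of the calculation.

What do the structures say? The reactant is `[H]/N=[C:1](\N)[N:9](N)[CH:8]=C`. In it C1 is bonded to N9, N9 to C8, and C8 carries H8. The products are `[H]/N=[CH:1]\N` and `C=[C:8]=[N:9]N`. Between the two pictures C1-H8 forms, C8-H8 breaks and N9-C1 breaks. The four atoms C1, N9, C8 and H8 make up a ring of four at the saddle point. In the drawn product N9-C8 rises to a double bond.

How did the forecaster reason toward a barrier? The forecaster reasoned that a hydrogen handed across so small a ring should be costly. It reasoned that the orbitals of the breaking sigma bond and of the new pi bond would be poorly aligned. The forecaster thought that the lone pair on N9 and the amino group next to it would help somewhat. It expected a stabilised amidine fragment to accept the hydrogen readily. Weighing these, the forecaster expected a high climb.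

How did it picture the saddle point? The forecaster argued that two strong bonds would be traded for one bond to hydrogen and a cumulene pi bond, so that the products should lie above the reactant. From this the forecaster inferred that the transition state would look like the products. It expected the bond from C8 to H8 to be largely broken there. It expected the bond from N9 to C1 to be considerably stretched but not severed.

What is the geometry at the saddle point? The calculation gives C1-H8 at 1.37 Å and C8-H8 at 1.68 Å and N9-C1 at 1.50 Å at the transition state.

How far has each bond changed there? A word on the quantities: the bond orders are of Wiberg's kind, in the IAO basis and the charges are IAO charges, at B3LYP-D3(BJ)/def2-SVP on the data set's geometries. The calculation gives a C1-H8 bond order of 0.50 at the transition state, a C8-H8 bond order of 0.28 and an N9-C1 bond order of 0.82. For the bond inside the ketenimine fragment it gives an N9-C8 bond order of 1.56. On the shares of change: C1-H8 stands at 55% of its change in bond order, and C8-H8 stands at 70% of its change in bond order. For the third bond, N9-C1 stands at 25% of its change in bond order. On the two breaking bonds: at the transition state, N9-C1 is less advanced than C8-H8. On the average: the three forming and breaking bonds have made 50% of their change in bond order on average at the transition state.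

Where does the charge sit? The calculation finds a charge of 0.27 e on C1 and a charge of -0.01 e on H8.

How high is the climb? On the convention: what follows is electronic energy at B3LYP-D3/TZVP in the gas phase wherever nothing else is named, with each barrier counted from the reactant as the data set optimised it on its own. Bond orders and charges are ours, at B3LYP-D3(BJ)/def2-SVP on the geometries of the RGD1 data set; the energies are that set's own, at B3LYP-D3/TZVP; the set assigned the saddle point to this reaction with a trained classifier, and it reports no path followed from it at a DFT level. The calculation gives a 103.1 kcal/mol barrier in electronic energy at B3LYP-D3/TZVP in the gas phase (above the reactant as the data set optimised it on its own). Between the two sides it gives a 30.5 kcal/mol reaction energy in electronic energy at B3LYP-D3/TZVP in the gas phase (between the molecules of the two sides, each as the data set optimised it on its own). For the way back it gives a 72.6 kcal/mol reverse barrier in electronic energy at B3LYP-D3/TZVP in the gas phase (above the separate products, each as the data set optimised it on its own).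

What became of each item? On the barrier: the blind forecast of 62.0 kcal/mol for the barrier in electronic energy at B3LYP-D3/TZVP in the gas phase (above the reactant as the data set optimised it on its own) was 41.1 kcal/mol too low. On the bond from C8 to hydrogen: the blind forecast of 1.45 Å for C8-H8 at the transition state was 0.23 Å too short. On the bond between N9 and C1: the forecast of 1.98 Å for N9-C1 was 0.48 Å too long. On the position of the saddle point: the blind forecast that the transition state would be late does not hold: this is a central transition state.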